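Start with what the drawings settle. `[CH2:2]=[CH:1][CH2:5][S:4][C:7](=[CH2:6])OC(C)(C)C` and `[CH2:2]=[CH:1][CH2:5][S:4][C:7](=[CH2:6])C(C)(C)C` differ in one group. Both carry S4 on C7, and S4 holds a three-carbon chain, C5, C1 and C2, that ends in a double bond. C7 is double-bonded to the methylene end C6. The group that varies stands on C7: tert-butoxy in one member, tert-butyl in the other. That puts it on a reacting atom, the atom between S4 and C6. C6-C2 forms and S4-C5 breaks, and C7 is in neither of these two bonds. As drawn, C7-S4 rises to a double bond and C6-C7 drops to a single bond, while C5-C1 rises to a double bond and C1-C2 drops to a single bond. In both members the reacting atoms form a ring of six atoms, a chair.

What should the oxygen of the tert-butoxy group do at that position? The forecaster reasoned that C7 would be electron-deficient at the transition state and that an oxygen lone pair could feed into it. It expected an alkyl group to offer only a weak effect of that kind. The forecaster argued that oxygen would also favour the product side strongly, and that the transition state would inherit part of that. It expected some stabilisation of the reactant too, but it judged that the transition state would gain by the greater amount. The forecaster concluded that the tert-butoxy member would have the lower barrier, by a moderate margin.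

Unless something else is named, an energy here is an electronic energy at ωB97M-V/def2-TZVP on geometries from B3LYP-D3(BJ)/def2-SVP in the gas phase, and a barrier is counted from the reactant at its lowest located minimum. The blind forecast that the tert-butoxy member would have the lower barrier holds: the barrier in electronic energy above the reactant at its lowest located minimum at ωB97M-V/def2-TZVP//B3LYP-D3(BJ)/def2-SVP in the gas phase for the tert-butoxy member, 23.0 kcal/mol, is lower than that for the tert-butyl member, 25.9 kcal/mol. The size of the gap: the blind forecast of 3.0 kcal/mol for the gap by which the tert-butoxy member would lie below the other, both barriers taken in electronic energy above the reactant at its lowest located minimum at ωB97M-V/def2-TZVP//B3LYP-D3(BJ)/def2-SVP in the gas phase, came out 0.1 kcal/mol too large, which counts as a hit. What separates the two members? By the calculation, the barrier in electronic energy above the reactant at its lowest located minimum at ωB97M-V/def2-TZVP//B3LYP-D3(BJ)/def2-SVP in the gas phase of the tert-butoxy member lies 2.9 kcal/mol below that of the tert-butyl member. Is that gap tied to one functional? The geometry calculation carries its own energies, and the barrier in electronic energy above the reactant at its lowest located minimum at B3LYP-D3(BJ)/def2-SVP in the gas phase for the tert-butoxy member, 16.4 kcal/mol, is lower than that for the tert-butyl member, 18.9 kcal/mol.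

Now each transition state. How close have C6 and C2 come? The optimised structures settle that: C6-C2 at the transition state of the tert-butyl member, 2.15 Å, is shorter than that bond at the transition state of the tert-butoxy member, 2.22 Å. A distance is one measure and a bond order another: the bond orders are of Wiberg's kind, in the IAO basis, at B3LYP-D3(BJ)/def2-SVP. The share of its change in bond order that C6-C2 has made at the transition state of the tert-butyl member, 43%, is larger than that at the transition state of the tert-butoxy member, 36%.

Now S4-C5, the bond that breaks. How far has it gone? The share of its change in bond order that S4-C5 has made at the transition state of the tert-butyl member, 53%, is larger than that at the transition state of the tert-butoxy member, 47%. Measured as a distance, S4-C5 at the transition state of the tert-butoxy member, 2.28 Å, is shorter than that bond at the transition state of the tert-butyl member, 2.37 Å. Where on the path do these structures stand? In the calculation, the transition state is central in both members. And where does the step end? At the end of the step, the reaction energy in electronic energy between the separate, relaxed molecules of the two sides at ωB97M-V/def2-TZVP//B3LYP-D3(BJ)/def2-SVP in the gas phase for the tert-butoxy member, -16.4 kcal/mol, is lower than that for the tert-butyl member, -4.3 kcal/mol.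

Does the S4-C5 distance at the transition state go along with the barrier in this pair?

In this pair the lower barrier in electronic energy above the reactant at its lowest located minimum at ωB97M-V/def2-TZVP//B3LYP-D3(BJ)/def2-SVP in the gas phase goes with the shorter S4-C5 distance at the transition state.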